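The 3-furyl member is `[CH:4]#[CH:3].c1cc(O[BH:6]Oc2ccoc2)co1>>c1cc(O[B:6](Oc2ccoc2)[CH:4]=[CH2:3])co1`, and the cyclopropyl member is `[CH:4]#[CH:3].C1CC1O[BH:6]OC1CC1>>C1CC1O[B:6](OC1CC1)[CH:4]=[CH2:3]`. The two reactions drawn here belong to one class: read from left to right, each is a hydroboration of an alkyne by a free monomeric borane, boron and hydrogen adding to one side over four centres.

Same in both: the alkyne is ethyne, `[CH:4]#[CH:3]`, with carbons C3 and C4 joined by a triple bond and one hydrogen on each. Also the same is the reacting end of the borane: boron B6 has three neighbours, the hydrogen H6 and two oxygens. Bond changes, told once for both: C4-B6 forms, C3-H6 forms, B6-H6 breaks. C4-C3 is drawn triple on the left and double on the right.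

The borane is where the two part ways: `[BH:6](Oc1ccoc1)Oc1ccoc1` in the 3-furyl member, `[BH:6](OC1CC1)OC1CC1` in the cyclopropyl member. The changed group is the one on each oxygen, so every borane carries two copies of it. A 3-furyl group is a five-membered ring of four carbons and one oxygen, attached through a ring carbon one atom removed from the ring oxygen. A cyclopropyl group is a three-membered ring of carbons, attached through one of them. Position relative to the reacting atoms: each group stands on an oxygen, and that oxygen stands on B6, so the group sits one atom away from the boron. The products are `[CH2:3]=[CH:4][B:6](Oc1ccoc1)Oc1ccoc1` for the 3-furyl member and `[CH2:3]=[CH:4][B:6](OC1CC1)OC1CC1` for the cyclopropyl member: B6 on alkene carbon C4, both oxygens still on boron, and C3 a methylene end carrying H6.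

The level and the medium stay the same throughout: B3LYP-D3(BJ)/def2-SVP, in the gas phase; a gap is called only where it is larger than 1.0 kcal/mol; the geometries come from B3LYP-D3(BJ)/def2-SVP for both kinds of energy, the harmonic frequencies from the same level; the two barriers have the same kind of zero: the separated molecules; a free energy here means 298.15 K and an ideal gas at 1 atm for every molecule; from two separated molecules a barrier in free energy also counts the free motion that is lost when the two move as one at the saddle point, which the electronic energy leaves out.

The barriers in electronic energy are 23.4 kcal/mol for the 3-furyl member and 29.6 kcal/mol for the cyclopropyl member; the gap is 6.2 kcal/mol, and the lower barrier is the 3-furyl member's.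

In free energy, the 3-furyl member has a barrier of 34.4 kcal/mol and the cyclopropyl member one of 40.9 kcal/mol; between the two lies a gap of 6.5 kcal/mol, the 3-furyl member being the lower.

The change from electronic energy to free energy moves the 3-furyl member's barrier by +11.0 kcal/mol and the cyclopropyl member's by +11.3 kcal/mol; taken as the cyclopropyl member's barrier less the 3-furyl member's, the gap is +6.2 kcal/mol in electronic energy and +6.5 kcal/mol in free energy, a move of 0.3 kcal/mol.

For the 37 pairs counted in this class, which 43 reactions make up, the median size of a barrier's move is 12.0 kcal/mol, that of a gap's move 0.6 kcal/mol; 1.3 kcal/mol or less is the move of eight gaps in ten; of the 30 pairs whose gap is called in electronic energy, the order in free energy is the same in 30, the reverse in none and too close to call in none; the count takes in this pair too.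

With a further pair of the class in view, carry the gap over from electronic energy to free energy unchanged and allow 1.3 kcal/mol, which covers eight cases of ten; the barriers themselves move at least twice as far: 12.0 kcal/mol in the median against 0.6 kcal/mol; these numbers are on the change of the kind of energy alone, not on how true the harmonic treatment is.

This pair's own move of the gap, 0.3 kcal/mol, lies within the 1.3 kcal/mol that covers eight cases of ten; the order of the two holds, with the 3-furyl member the lower in electronic energy as in free energy.

How often such an estimate holds was counted on some computed cases of the class; for further cases it may hold less often.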